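`c1cc([C:5]2([C:1](=[O:6])[N-:3][Br:2])CCC2)ccn1`

In what sequence do the bonds around N3 change in this anion?

Let us put the step on the board: `c1cc([C:5]2([C:1](=[O:6])[N-:3][Br:2])CCC2)ccn1>>c1cc([C:5]2([N:3]=[C:1]=[O:6])CCC2)ccn1.[Br-:2]`.

The step drawn here, read from left to right, is a Hofmann rearrangement of an N-haloamide anion to an isocyanate and a halide ion.

We read the left side atom by atom. N3 carries the formal negative charge and holds Br2 on one side and the carbonyl carbon C1 on the other. C1 bears O6 and is joined to C5. The substrate contains a four-membered carbocycle and a pyridine ring. C5 is the ring carbon that bears both the pyridine ring and C1, and it has no hydrogen.

Now the right side. N3 stands between C5 and C1, O6 stays on C1, and bromide is free. So C5-N3 forms, while C5-C1 and N3-Br2 break, and C1-N3 rises to a double bond. Does C5 reach N3 while bromine is still attached? Does the path stop at an intermediate? Which atom takes up the electrons that bromide carries away?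

Before we talk about bonds in numbers, one definition: the charges are IAO charges and the bond orders are of Wiberg's kind, in the IAO basis, at B3LYP-D3(BJ)/ma-def2-SVP (with p functions on hydrogen).

We begin with the two bonds that must break. The optimised anion has a C5-C1 distance of 1.57 Å at the reactant end of the path and an N3-Br2 distance of 1.96 Å. At the saddle point we find 2.19 Å for C5-N3 and 1.83 Å for C5-C1 and 2.51 Å for N3-Br2 at the transition state. The new bond ends with a C5-N3 distance of 1.45 Å at the product end of the path.

How far has each bond come at the saddle point? N3-Br2 stands at 62% of its change in bond order at the transition state, while C5-C1 stands at 45% of its change in bond order. For the new bond, C5-N3 stands at 22% of its change in bond order. The three forming and breaking bonds have made 43% of their change in bond order on average, and the transition state is central.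

Next, the shape of the path and our opening question. Along the path the bonds change in one stage. At C5, along the path C5-C1 changes before C5-N3. At N3, along the path C5-N3 lags behind N3-Br2.

What about the electrons? For the bromine, the calculation places -0.10 e on Br2 at the reactant end of the path beside -0.66 e on Br2 at the transition state. For the nitrogen, we set -0.57 e on N3 at the reactant end of the path beside -0.37 e on N3 at the transition state.

How high is the climb to this saddle point? Unless the sentence names something else, read every energy as electronic energy at ωB97M-V/def2-TZVP on geometries from B3LYP-D3(BJ)/ma-def2-SVP (with p functions on hydrogen) in a conductor-like polarizable continuum model of water and every barrier as measured from the minimum at the reactant end of the path; the geometries were optimised in that medium too. The calculation arrives at a 20.0 kcal/mol barrier in electronic energy above the minimum at the reactant end of the path at ωB97M-V/def2-TZVP//B3LYP-D3(BJ)/ma-def2-SVP (with p functions on hydrogen) in a conductor-like polarizable continuum model of water.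

And where does the step end? The computed path closes with a reaction energy of -40.1 kcal/mol in electronic energy between the minima at the two ends of the path at ωB97M-V/def2-TZVP//B3LYP-D3(BJ)/ma-def2-SVP (with p functions on hydrogen) in a conductor-like polarizable continuum model of water.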